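For the reaction `[Cl:6][c:2]1cc(CC)c2c(c1)nc(o2)N1CCN(CC1)C.n1ccc[n-:3]1>>c1[c:2](-[n:3]2cccn2)cc2c(c1CC)oc(N1CCN(CC1)C)n2.[Cl-:6]`, the forecaster thought the ring poorly suited to an attack of N3 at C2. As drawn, the step is an attack by an anion at a halogen-bearing aromatic carbon. The substrate carries chlorine on C2 of its fused ring system, and the pyrazolide bears its negative charge on N3 as drawn. In the products N3 is bonded to C2, and chloride stands as a separate ion; C2-N3 forms and C2-Cl6 breaks.

The forecaster reasoned that C2 stood para to the ring oxygen and meta to the ring nitrogen. It reasoned that the negative charge arising on attack could not spread onto that nitrogen. The forecaster argued that the neighbouring ring carbons would offer no real stabilisation. It also argued that no nitro or cyano group would be there to hold the charge. The forecaster assumed that the ring oxygen and the piperazine nitrogen would donate electrons, and it thought the ethyl group would add a slight further donation. The forecaster concluded that no addition intermediate should form. It expected a single displacement at one transition state, with N3 arriving as Cl6 leaves. The forecaster judged the pyrazolide to be a soft, delocalised anion that would supply little driving force. It pictured the two partners held by ion-dipole contacts, and it reasoned that the barrier must also pay for losing them. At the transition state the forecaster expected C2-Cl6 to be markedly stretched. It expected C2-N3 to be fairly advanced, since the ring carbon should pyramidalise substantially.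

Behind both geometries and energies stands the neural network potential OrbMol v2. Barriers count from the two partners' complex, as gas-phase electronic energy. Wiberg bond orders and charges were taken from GFN2-xTB.

For this step the calculation yields a barrier of 37.2 kcal/mol, and the blind guess of 31.0 kcal/mol for the barrier ended up 6.2 kcal/mol too low. The energy balance of the step stands at a reaction energy of -23.4 kcal/mol between the path's two minima, the products lying together as one complex. At this level and between these minima, the step runs further downhill than the guess of little driving force suggested. The barrier counts from one arrangement and conformer of the partners, and a lower one is not ruled out.

The saddle point carries a C2-Cl6 bond order of 0.89 in the transition structure and a C2-N3 bond order of 0.46. The breaking bond shows C2-Cl6 measuring 1.76 Å at the path's reactant end and C2-Cl6 measuring 1.81 Å in the transition structure. The guess of 2.15 Å for C2-Cl6 turned out 0.34 Å too long. The optimised structures give the forming bond as C2-N3 measuring 1.42 Å at the product end of the path and C2-N3 measuring 1.86 Å at the saddle. The guess of 1.80 Å for C2-N3 came out 0.06 Å too short. The potential approximates ωB97M-V with def2-TZVPD. To match DFT on similar steps, the energy of the saddle point was lowered by three tenths of a kcal/mol.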